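Start at the reactant end of the path, where every bond is still as drawn on the left of this arrow: `Cl[C:7]1=[C:2](c2ncco2)[O:4][C:6](=[O:1])[C:8]1=[O:5]>>[O+:1]#[C-:6].Cl[C:7]([C:2](c1ncco1)=[O:4])=[C:8]=[O:5]`. The step drawn here, read from left to right, is a loss of carbon monoxide from a furan-2,3-dione to an alpha-oxoketene.

What is the molecule at this end? It is a five-membered ring of four carbons and one oxygen, `[O:1]=[C:6]1[O:4][C:2](c2ncco2)=[C:7](Cl)[C:8]1=[O:5]`, running C7, C2, O4, C6, C8 and back to C7. C7 and C2 share the carbon-carbon double bond of the ring. C6 is a carbonyl carbon with O1 on it, bonded to the ring oxygen O4 and to C8. C8 is a second carbonyl carbon with O5 on it, so the two carbonyl carbons are direct neighbours.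

What do the reacting atoms carry? C7 bears a chlorine atom. C2 bears an oxazole ring, attached through the carbon that lies between the nitrogen and the oxygen of that ring. C6 and C8 bear nothing beyond their carbonyl oxygens.

Which atoms leave? C6 and O1 leave as one unit, the carbon monoxide `[C-:6]#[O+:1]`, drawn with a formal positive charge on O1 and a formal negative charge on C6. To get free, C6 has to part from both of its ring neighbours: O4-C6 breaks and C6-C8 breaks. Two bonds break in this step, and both of them are bonds of C6. C6-O1 rises to a triple bond.

What remains of the ring? The remainder is the open chain `[O:5]=[C:8]=[C:7](Cl)[C:2](=[O:4])c1ncco1`. O4 stays on C2, and O4-C2 rises to a double bond. C2 is now a ketone carbon that still bears the oxazole ring. C7-C2 drops to a single bond, and C8-C7 rises to a double bond. C7 keeps its chlorine atom and is bonded to both C2 and C8. C8 ends double-bonded to both C7 and O5, the ketene carbon of the chain.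

What stays untouched? The bonds of the oxazole ring are absent from the list of bonds that change, and the carbon-chlorine bond stays as well. The left side of the arrow holds one molecule, the right side two.

Energies are electronic, at B3LYP-D3(BJ)/def2-SVP in the gas phase, counted from the minimum at the reactant end of the path; how far a bond has come means the share made of its change in Wiberg bond order between the path's two ends. The step has a barrier of 33.5 kcal/mol and a reaction energy of +23.6 kcal/mol. The saddle point in numbers: O4-C6 2.16 Å (bond order 0.19) and C6-C8 2.16 Å (bond order 0.29). 74%: so far, on the mean, the two breaking bonds have come at the saddle point; over 158 steps of the class, computed alike, the median is 69%, and the middle eight tenths run from 65% to 74%: this step lies at the upper edge of that span. Halved at the median of their reaction energies, +18.8 kcal/mol, these steps show a median of 67% at the saddle points of the less uphill half and of 72% in the other half: in this class the bonds have come less far at the saddle points of the less uphill steps; this step is of the more uphill half. Its class beside two others computed alike, in the order of their median reaction energies; each gives that median and the median of how far the bonds have come at the saddle points: a diimide reduction of an alkene, 222 steps: -71.4 kcal/mol, 21%; a 1,3-dipolar cycloaddition of an azimine to an alkene, 45 steps: -26.9 kcal/mol, 39%; this step's class, 158 steps: +18.8 kcal/mol, 69%. Of every 100 steps of this step's class 78 have the bond in O4-C6's place further along at the saddle point, 0 the one in C6-C8's place, and in 22 the two are level or no call can be made; in this step O4-C6 is the further along. This step's reaction energy is better taken from ωB97M-V/def2-TZVP, which on the same geometries gives +16.6 kcal/mol. At ωB97M-V/def2-TZVP the median reaction energy for this step's class would be about +12 kcal/mol in place of +18.8 kcal/mol.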